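`CO[C:6](=[O:8])[CH-:1][N+:5]#[C:2]c1ccc(C(F)(F)F)cc1`

Which bonds have to be made and broken here, and does C2-O8 stand among them? Read the reaction as drawn: `CO[C:6](=[O:8])[CH-:1][N+:5]#[C:2]c1ccc(C(F)(F)F)cc1>>CO[c:6]1[o:8][c:2](-c2ccc(C(F)(F)F)cc2)[n:5][cH:1]1`. The step drawn here, read from left to right, is a ring closure of a C-acyl nitrile ylide to an oxazole.

What is the molecule on the left? It is an open chain in which O8, C6, C1, N5 and C2 stand in a row, with O8 at one end and C2 at the other. C1 carries the formal minus charge and one hydrogen, and N5 carries the formal plus charge. C6 and O8 belong to a methyl ester group, whose methoxy group sits on C6. C2 bears a phenyl ring, and that ring has a trifluoromethyl group in the para position.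

And the molecule on the right? It has no formal charges, and its core is a ring of five atoms: O8, C2, N5, C1 and C6 in that order.

What is new on the product side? C2-O8 forms, and this new bond joins the two ends of the chain. What is gone? No pair of atoms bonded on the left stands apart on the right, which means that no bond breaks outright.

What about the drawn bond orders? Write the ring in alternating single and double bonds. C2-N5, a triple bond on the left, is then a double bond on the right. C6-O8 drops to a single bond. C1-C6 rises to a double bond.

The geometries, the harmonic frequencies and the energies all come from one level, B3LYP-D3(BJ)/def2-SVP in the gas phase; both reaction energies are taken between the reactant and the product, each at its lowest located minimum, the reactant side's energy being taken off the product side's; the class is one in which one molecule becomes another; each species counts as an ideal gas at 1 atm, 298.15 K; what is called the entropy term is minus the temperature times the change of entropy: plus where entropy is lost, minus where it is gained. This step has an electronic reaction energy of -23.8 kcal/mol; in free energy it stands at -19.9 kcal/mol: a correction of +3.9 kcal/mol. This correction is made of +1.1 kcal/mol in zero-point energy and thermal enthalpy and +2.8 kcal/mol in the entropy term. Whatever the class, over 17,607 computed steps in which one molecule becomes another, the largest with 26 non-hydrogen atoms, the median correction is +0.1 kcal/mol, four in five from -1.6 kcal/mol to +3.1 kcal/mol; a step of an unknown class can go by the rule by the count of molecules: its electronic reaction energy alone, with a margin of 3.0 kcal/mol. Narrowed to this class (54 counted steps) the median correction is +4.0 kcal/mol and four in five fall between +2.9 kcal/mol and +4.7 kcal/mol; this step's own correction lies inside that range. For a further step of the class: add 4.0 kcal/mol to its electronic reaction energy to obtain the one in free energy; margin 1.1 kcal/mol, that range's farthest reach from its median, which covers at least four in five of the counted steps; the two margins come from how far the corrections scatter; the error of the level itself is in neither. This step by the count of molecules: -23.8 kcal/mol unchanged, against -19.9 kcal/mol from the calculation, a gap of 3.9 kcal/mol, outside the count's margin of 3.0 kcal/mol. The class's rule yields -23.8 kcal/mol plus 4.0 kcal/mol, that is -19.8 kcal/mol, and leaves 0.1 kcal/mol to the computed -19.9 kcal/mol: inside the class's margin of 1.1 kcal/mol; here the class's rule comes nearer.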